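Notes to self on the methyl shift in `C[C@H]1C=CNC1=O`. What the forecaster could see was the pair of drawn structures, the list of bonds that change, and the method and medium. It saw no energy, no distance and no bond order from the calculation.

The structures first. The whole step is `O=[C:1]1[NH:7]C=C[C@@H:8]1[CH3:2]>>[O-][C:1]1=[CH:8]C=C[NH+:7]1[CH3:2]`. The reactant is a five-membered ring that contains the carbonyl carbon C1, the nitrogen N7 with its hydrogen, and the saturated carbon C8 that carries the methyl carbon C2. C1 is joined to both N7 and C8. In the product `[CH3:2][NH+:7]1C=C[CH:8]=[C:1]1[O-]` the methyl group is on nitrogen. C2-C8 breaks and C2-N7 forms. As drawn, the product has a positive formal charge on N7 and a negative one on the oxygen, and C8-C1 rises to a double bond while the bond from C1 to the oxygen drops to a single bond. The reacting atoms C2, N7, C1 and C8 make a ring of four atoms at the saddle point.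

Now the forecast, retold briefly. The forecaster reasoned that the product separates charge and that a medium without solvent would stabilise this poorly. It thought the gain from a conjugated ring would not repay that cost, so the product should lie well above the reactant. From that the forecaster inferred a transition state that would look more like the product than like the lactam. On the barrier, the forecaster argued that a methyl carbon bridging two atoms separated by a third would be forced into a cramped arrangement with long partial bonds. It reasoned, mistakenly, that no lone pair or pi system would be placed to help the migration (in fact N7 has a lone pair for the new bond, and C2-C8 is allylic and next to the carbonyl), and so concluded that the step should be among the costliest unimolecular processes. On geometry, the forecaster pictured the methyl carbon above the edge from C8 to N7, with both partial bonds expected to be stretched past normal single-bond length. It expected the bond to nitrogen to be the shorter of the two and the bond to carbon the longer, with the two values not far apart.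

On to the computed geometry. For reference, the methyl group starts with a C2-C8 distance of 1.53 Å at the reactant end of the path and ends with a C2-N7 distance of 1.47 Å at the product end of the path. The optimised saddle point has a C2-N7 distance of 2.17 Å at the transition state. On that contact, the forecast of 2.05 Å for C2-N7 is 0.12 Å shorter than the calculated value and counts as a hit. The other partial bond comes out as a C2-C8 distance of 2.92 Å. The forecast of 2.15 Å for C2-C8 is 0.77 Å shorter than the calculated value. The saddle point carries a single imaginary frequency of 335i cm-1, and of the stretching of the two forming and breaking bonds in the imaginary mode, C2-N7 makes up 91%.

Next question: how far has each bond come? A convention before the numbers: by bond order is meant the Wiberg bond order in the IAO basis, by charge the IAO charge, at B3LYP-D3(BJ)/def2-SVP. The calculation finds C2-N7 with a bond order of 0.34 at the transition state and C2-C8 with a bond order of 0.12. Counted as progress, C2-C8 has covered 89% of the way to its product bond order, while C2-N7 has covered 35% of the way to its product bond order. In the average, the two forming and breaking bonds have made 62% of their change in bond order on average. As for the course of the path, the path runs in two stages through a single transition state, with no minimum between them. Where the saddle point lies along it: the blind forecast that the transition state would be late holds: the transition state is late.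

The two ring bonds at C1 are worth a note too, with N7-C1 with a bond order of 0.83 at the transition state and C8-C1 with a bond order of 1.14.

Energies come at the end. The convention for them: what follows is electronic energy at M06-2X/def2-TZVP on geometries from B3LYP-D3(BJ)/def2-SVP in the gas phase wherever nothing else is named, with each barrier counted from the minimum at the reactant end of the path. The product minimum is reached with a 37.6 kcal/mol reaction energy in electronic energy between the minima at the two ends of the path at M06-2X/def2-TZVP//B3LYP-D3(BJ)/def2-SVP in the gas phase. For the climb I want all three methods side by side in my notes: the barrier in electronic energy above the minimum at the reactant end of the path in the gas phase, always with the saddle point and the minima on both sides as optimised at B3LYP-D3(BJ)/def2-SVP, comes to 74.3 kcal/mol at B3LYP-D3(BJ)/def2-SVP, 80.6 kcal/mol at ωB97M-V/def2-TZVP and 78.9 kcal/mol at M06-2X/def2-TZVP. Against the value given there for the third method, the blind forecast of 75.0 kcal/mol for the barrier in electronic energy above the minimum at the reactant end of the path at M06-2X/def2-TZVP//B3LYP-D3(BJ)/def2-SVP in the gas phase lies 3.9 kcal/mol under the calculated value.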